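`COC(=O)C[CH-:5][S@@+:1](C)[C:4](C)(C)[CH3:3]`

Which of the bonds H3-C5, H3-C3 and C4-S1 are made and which are broken in the step `COC(=O)C[CH-:5][S@@+:1](C)[C:4](C)(C)[CH3:3]>>COC(=O)C[CH2:5][S:1]C.C[C:4](C)=[CH2:3]`? The step drawn here, read from left to right, is an alpha',beta elimination of a free sulfonium ylide over five centres, the ylide carbon taking the beta hydrogen, giving an alkene and a sulfide. The reactant `COC(=O)C[CH-:5][S@@+:1](C)[C:4](C)(C)[CH3:3]` carries a formal positive charge on S1 and a formal negative charge on its neighbour C5. C5 bears one hydrogen and a methylene carbon, and that methylene carbon leads on to the methyl ester group. S1 bears C5, a methyl group and C4. C4 is the central carbon of a tert-butyl group: its other neighbours are C3 and two methyl groups. C3 is itself a methyl carbon, and H3 is one of its three hydrogens. H3-C5 forms, while H3-C3 and C4-S1 break, and C3-C4 rises to a double bond. The products are the sulfide `COC(=O)C[CH2:5][S:1]C`, in which C5 is a neutral methylene carbon bearing the former H3 and S1 is a neutral sulfur, and the alkene `[CH2:3]=[C:4](C)C`, in which the new double bond joins C4 to C3, a methylene end. Both barriers are electronic energies in the gas phase, counted from the reactant at its lowest located minimum, on geometries from B3LYP-D3(BJ)/def2-SVP. Between M06-2X/def2-TZVP and ωB97M-V/def2-TZVP this step's barrier moves by +1.1 kcal/mol: from 19.7 kcal/mol to 20.8 kcal/mol. In its class 62 steps are computed alike, median move +1.0 kcal/mol; the middle eight tenths reach from +0.7 kcal/mol to +1.2 kcal/mol: this step lies inside that span. What carries over to a next step computed alike is the barrier at M06-2X/def2-TZVP plus the class's median, with an allowance of 0.3 kcal/mol, as an estimate of the barrier at ωB97M-V/def2-TZVP: the sum lay that near in eight of ten or more of the steps counted. Left as they are, this step's two barriers are 1.1 kcal/mol apart; the class's median added gives a sum of 20.7 kcal/mol, 0.1 kcal/mol away: within the allowance. This step is one of the 62 steps counted.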